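The ring of atoms in which the bonds change can be read from the reaction as drawn: `c1ccc([N-:7][N+:9]#[CH:8])cc1.C[CH:3]=[O:6]>>C[C@@H:3]1[N:7](c2ccccc2)[N:9]=[CH:8][O:6]1`. The step drawn here, read from left to right, is a 1,3-dipolar cycloaddition of a nitrile imine to a carbonyl group. On the left side stand two separate molecules. One is `c1ccc([N-:7][N+:9]#[CH:8])cc1`, a chain of three atoms in which C8 is triply bonded to N9; N9 bears a formal positive charge and N7 a formal negative charge. A phenyl group stands on N7, and C8 carries one hydrogen. The other molecule is the aldehyde `C[CH:3]=[O:6]`, whose carbonyl group is the O6-C3 double bond, with a methyl group and a hydrogen on C3. On the right side stands one neutral molecule, `C[C@@H:3]1[N:7](c2ccccc2)[N:9]=[CH:8][O:6]1`, a five-membered ring of C3, N7, N9, C8 and O6. Two bonds are new: C8-O6 forms between the carbon end of the chain and the carbonyl oxygen, and N7-C3 forms between the nitrogen end of the chain and the carbonyl carbon. No bond between labelled atoms is gone altogether. C8-N9 drops to a double bond, and O6-C3 drops to a single bond. Both formal charges are absent from the product as drawn. C3 is a stereocentre in the product, drawn in one configuration. Throughout this class two molecules become one; the geometries, the harmonic frequencies and the energies all come from one level, B3LYP-D3(BJ)/def2-SVP in the gas phase; for both reaction energies the reactant side's energy is taken off the product side's: a difference between the separate, relaxed molecules of the two sides; each species counts as an ideal gas at 1 atm, 298.15 K. For this step the calculation gives a reaction energy of -51.7 kcal/mol in electronic energy and of -32.9 kcal/mol in free energy: its correction is +18.8 kcal/mol. By itself the entropy term is +14.4 kcal/mol: of two molecules' translation and rotation only one molecule's is left in the product; beside the entropy term stands +4.4 kcal/mol of zero-point energy and thermal enthalpy. For the 22,021 computed steps of whatever class in which two molecules become one, the largest with 28 non-hydrogen atoms, the corrections centre on a median of +18.1 kcal/mol, with four in five between +16.1 kcal/mol and +19.7 kcal/mol; a step of an unknown class can go by this: add 18.1 kcal/mol to its electronic reaction energy, give or take 2.0 kcal/mol. The margin is too narrow for some kinds of joining, though, whose correction is only about 15 kcal/mol. +19.0 kcal/mol is the median correction of 67 counted steps of this one class; four in five of them lie from +17.7 kcal/mol to +20.1 kcal/mol; this step's own correction lies inside that range. The reaction energy in free energy of a further step of this class is estimated by its electronic reaction energy plus 19.0 kcal/mol, the margin being 1.3 kcal/mol, as far as that range reaches from the median; neither margin says how accurate a reaction energy is at this level: each measures the spread of the correction. For this step the count of molecules alone leads to -33.6 kcal/mol, the calculation to -32.9 kcal/mol: a gap of 0.7 kcal/mol, inside the count's margin of 2.0 kcal/mol. By the class's median, -51.7 kcal/mol plus 19.0 kcal/mol, the estimate for this step is -32.7 kcal/mol: a gap of 0.2 kcal/mol to the computed -32.9 kcal/mol, inside the class's margin of 1.3 kcal/mol; here the class's rule comes nearer.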